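Bonds to break and make in `O[CH:9]1[CH:7]=[CH:8][CH:4]1O>>O/[CH:9]=[CH:7]/[CH:8]=[CH:4]/O`: C9-C4 has to break, and the two double bonds of the product have to be made from C9-C7 and C4-C8. A class means here the same pattern of bonds that form, break or change their order, between the same elements; its members are steps of two public data sets, computed anew.

The reactant, `O[CH:9]1[CH:7]=[CH:8][CH:4]1O`, is a cyclobutene: four carbons in one ring, running C9, C7, C8, C4, with C4 bonded to C9 to close it. The ring double bond is C7-C8. C9 and C4 are the two saturated ring carbons, and each bears one hydroxy group and one hydrogen, so the molecule is a diol with its oxygens on neighbouring carbons. C7 and C8 bear one hydrogen each and have nothing else outside the ring. The drawing marks no stereo at C9 or C4, so it leaves open whether the two hydroxy groups stand cis or trans on the ring. The molecule is neutral, with no formal charge on any atom. Nothing leaves and nothing comes in: the step takes one molecule to one molecule, every oxygen and hydrogen stays on the carbon that carried it, and neither carbon-oxygen bond is touched.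

Breaking C9-C4 opens the ring. C9-C7 rises to a double bond, C4-C8 rises to a double bond, and C7-C8 drops to a single bond.

The product, `O/[CH:9]=[CH:7]/[CH:8]=[CH:4]/O`, is an open chain of four carbons, a diene with C9 and C4 as its two ends, each end an enol carbon bearing its hydroxy group and one hydrogen, and both new double bonds are drawn trans.

Electronic energies in the gas phase, barriers from the minimum at the reactant end of the path; both levels on geometries from B3LYP-D3(BJ)/def2-SVP. The barrier of this step: 16.8 kcal/mol at B3LYP/def2-SVP; 16.8 kcal/mol at B3LYP-D3(BJ)/def2-SVP; the move, 0.0 kcal/mol. The class's own record, 40 steps computed alike: a median move of -0.4 kcal/mol, eight of ten from -0.7 kcal/mol to -0.1 kcal/mol: this step lies over the upper end of that span. In eight of ten or more of these steps the class's median, added to the barrier at B3LYP/def2-SVP, gave the barrier at B3LYP-D3(BJ)/def2-SVP to within 0.3 kcal/mol: on a next step of the class computed alike allow for that much. For this step the sum did not come within the allowance: 16.4 kcal/mol, 0.4 kcal/mol from its barrier at B3LYP-D3(BJ)/def2-SVP; with nothing added the two barriers lie 0.0 kcal/mol apart; this step is one of the 40 steps counted.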